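We begin at the board with what the forecaster could see: the structures and the bonds that change. It could see no number from any calculation. Let us write the step down: `O[c:5]1[cH:1][c:4](cc(NC(c2ccc(cc2)C)=O)c1)Cc1ccccc1.[CH3:6]>>C(c1ccc(cc1)C)(=O)NC1=C[C:4](Cc2ccccc2)[C@@H:1]([C:5](O)=C1)[CH3:6]`. The ring carbon C1 bears a hydrogen and stands between C5, which carries the hydroxyl group, and C4, which carries the benzyl group. The amide nitrogen sits on the ring carbon para to C1. The methyl radical brings in C6, and C1-C6 is the new bond. The drawing shows an attack of a small carbon radical on a ring carbon of a six-membered aromatic ring.

Now we retell how the forecaster thought about the barrier. The forecaster reasoned that the new bond would cost the ring its aromatic stabilization. It expected the barrier to come mainly from that loss and from the pyramidalization of C1 and C6. The forecaster judged that polar effects would be small for the methyl radical. It reasoned that spin in the product radical would reach the carbon bearing the nitrogen, where the amide lone pair could stabilize it. The hydroxyl group was mistakenly thought to offer little direct stabilization; in fact spin also reaches C5, where the oxygen lone pair can stabilize it directly. The forecaster judged the penalty from the flanking groups to be minor for so small a radical. It expected the amide stabilization and attractive interactions to put the barrier slightly below that for addition to benzene. The forecaster reasoned that a step releasing energy should leave C1-C6 long at the transition state.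

We turn to the calculation. The neural network potential OrbMol v2 produced both geometries and energies. The scale is gas-phase electronic energy, from the separate molecules.

Let us take the energy of the whole step first, and here the calculation yields a reaction energy of -18.3 kcal/mol between the separated, relaxed molecules of both sides. For the addition itself we write down a barrier of 6.7 kcal/mol. The blind guess of 8.0 kcal/mol for the barrier ended up 1.3 kcal/mol too high. One initial conformer lies behind the barrier.

Now we look at the ring around the site of attack. As drawn, both C1-C4 and C5-C1 drop to a single bond in the product. On the board we put C1-C4 at 1.39 Å at the path's reactant end and C5-C1 at 1.39 Å at the start of the path. Next to these stand C1-C4 at 1.42 Å at the transition state and C5-C1 at 1.41 Å at the transition state. Then come C1-C4 at 1.51 Å at the path's end and C5-C1 at 1.50 Å at the path's product end.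

For the new bond we write C1-C6 at 1.55 Å at the path's end. Beside it goes C1-C6 at 2.20 Å at the transition state. The forecast of 2.30 Å for C1-C6 was 0.10 Å too long. The potential imitates ωB97M-V in def2-TZVPD. The energy of the separated reactants was raised by four tenths of a kcal/mol, a correction fitted to DFT on similar steps.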